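Let us start with what sits on the two reacting carbons in `OC[CH:7](O)[CH2:9][OH:6]>>OC[C:7](O)([OH:6])[CH3:9]`. C7 carries a hydroxyl group, a hydroxymethyl group and H7. Its neighbour C9 is a methylene end with O6 as its hydroxyl oxygen. On the right-hand side of the board, C7 carries two hydroxyl groups beside the hydroxymethyl group, and C9 is a methyl end that holds the former H7.

So H7 and O6 trade places between the two carbons. C7-H7 breaks and C9-O6 breaks, while C9-H7 forms and C7-O6 forms. We count two bonds broken and two formed, and the reacting atoms make a ring of four atoms at the transition state.

From these structures the forecaster reasoned that the transition state would have to hold a bridging hydrogen and a bridging oxygen over the same two carbons at once. Both groups would then sit in three-center arrangements with poor overlap. The forecaster expected a geometry like that to be very costly in energy. The forecaster judged C9-O6 to be the weaker carbon-oxygen bond, and it expected C9-O6 to stretch first. The new bond C7-O6 should close late. The forecaster assumed a step close to thermoneutral, so it expected the transition state to sit midway between the two ends. It expected the path to pass through that point in one continuous stage, with no intermediate-like region.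

To walk the path we fix our terms: unless something else is named, an energy here is an electronic energy at B3LYP-D3(BJ)/def2-SVP in the gas phase, and a barrier is counted from the minimum at the reactant end of the path. Bond orders are Wiberg bond orders in the IAO basis.

Where does the transition state lie? The transition state comes at 32% of the stretch of the path in which the bonds change. The blind forecast that the transition state would be central holds: the four forming and breaking bonds have made 50% of their change in bond order at the transition state, on average: by that measure (under 40% early, over 60% late) it is central; where it lies on the way, in per cent of the stretch, is another measure.

We now watch H7 and O6 between C7 and C9. 32% into the stretch of the path in which the bonds change, the electronic energy at B3LYP-D3(BJ)/def2-SVP in the gas phase stands at 95.5 kcal/mol above the minimum at the reactant end of the path; C9-H7 is 1.47 Å long (bond order 0.44), C7-O6 is 2.30 Å long (0.17), C7-H7 is 1.68 Å long (0.26), C9-O6 is 1.98 Å long (0.33). For the two bonds that break, at the transition state, C7-H7 and C9-O6 are about equally far along.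

How high is the climb? The calculation gives a barrier of 95.9 kcal/mol in electronic energy above the minimum at the reactant end of the path at ωB97M-V/def2-TZVP//B3LYP-D3(BJ)/def2-SVP in the gas phase. Beside it stands a barrier of 95.5 kcal/mol in electronic energy above the minimum at the reactant end of the path at B3LYP-D3(BJ)/def2-SVP in the gas phase. The blind forecast of 75.0 kcal/mol for the barrier in electronic energy above the minimum at the reactant end of the path at B3LYP-D3(BJ)/def2-SVP in the gas phase was 20.5 kcal/mol too low.

Do the bonds change together or one after the other? Along the path C7-H7 changes before C7-O6. For O6 and its two carbons, C9-O6 is half changed at 25% of the stretch of the path in which the bonds change, and C7-O6 is half changed at 55% of that stretch. On the sequence at the oxygen, the blind forecast that C9-O6 would change before C7-O6 along the path holds: along the path C7-O6 lags behind C9-O6.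

Next we look at the pair O6 and C7, and the pair H7 and C9. 76% into the stretch of the path in which the bonds change, the electronic energy at B3LYP-D3(BJ)/def2-SVP in the gas phase stands at 42.5 kcal/mol above the minimum at the reactant end of the path; C9-H7 is 1.10 Å long (bond order 0.93), C7-O6 is 2.03 Å long (0.62), C7-H7 is 2.14 Å long (0.00), C9-O6 is 2.29 Å long (0.02). At 76% of that stretch the path is not yet at its end: the energy there lies 56.1 kcal/mol above the minimum at the product end of the path. The whole step carries a reaction energy of -13.6 kcal/mol in electronic energy between the minima at the two ends of the path at B3LYP-D3(BJ)/def2-SVP in the gas phase. At this level the step is more downhill than the near-thermoneutral one that the forecaster assumed.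

How many stages does the path run in? The blind forecast that the path would run in one stage holds: the path runs in one stage.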